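Notes to self on the ketene plus isobutylene step. The forecaster thought at once of a hydrogen shift run through a closed loop of atoms. It reasoned that the molecule carrying the transferable hydrogen would hand it over while a carbon-carbon bond closes on the other side.

What the drawings say by themselves. Partner A is `[CH3:4][CH:8]=[C:9]=O`, which bears H4, C4, C8 and C9, and partner B is `[CH2:7]=[C:6](C)C`, which bears C6 and C7. The whole step is `C[C:6](C)=[CH2:7].O=[C:9]=[CH:8][CH3:4]>>C[C:6](C)([C:9](=O)[CH:8]=[CH2:4])[CH3:7]`. Two bonds form as drawn and one bond breaks. C7-H4 forms. C6-C9 forms. C4-H4 breaks. The product is `[CH2:4]=[CH:8][C:9](=O)[C:6](C)(C)[CH3:7]`, where C6 carries three methyl groups and the carbonyl carbon C9. Counting round the reacting atoms C4, H4, C7, C6, C9 and C8 gives a ring of six atoms at the transition state.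

Now the forecaster's reasoning toward the barrier. The forecaster argued that the central carbon C9 should be electrophilic and should bond easily. It reasoned that C6 could carry some positive charge while C7 takes up the hydrogen, and it thought this would help. Against that, the forecaster held that building a quaternary carbon next to a carbonyl group would cost something. It also thought that passing a hydrogen through a bent ring of six would cost something. The forecaster concluded that the climb would be the usual one for a thermal hydrogen shift of this type, with some relief expected from the reactive cumulated partner.

On geometry, the forecaster pictured the hydrogen roughly midway between C4 and C7. It expected H4 to sit a little closer to C4, since it thought that the breaking of the bond to hydrogen should trail the carbon-carbon bond. On the overall look, the forecaster judged that the transition state would be central.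

Then the calculation. Geometry comes before energy here. The saddle point shows 1.38 Å for C7-H4 and 2.20 Å for C6-C9 and 1.34 Å for C4-H4 at the transition state. For reference, the calculation gives C4-H4 measuring 1.10 Å at the reactant end of the path, and it gives C7-H4 measuring 1.10 Å at the product end of the path with C6-C9 measuring 1.55 Å.

How far along is each bond? A convention to write down once: bond orders are Wiberg bond orders in the IAO basis and charges are IAO charges, at B3LYP-D3(BJ)/def2-SVP. For the bond that breaks, C4-H4 has made 50% of its change in bond order at the transition state. For the two that form, C7-H4 has made 47% of its change in bond order, and C6-C9 has made 37% of its change in bond order. By this measure, the forecaster's guess that the breaking of C4-H4 would trail the forming of C6-C9 does not hold. On the hydrogen itself, at the transition state, C4-H4 and C7-H4 are about equally far along. The calculation also finds that the bond order of C7-H4 at the transition state, 0.46, is larger than that of C6-C9, 0.35. Over all three, on average the three forming and breaking bonds stand at 45% of their change in bond order at the transition state. As for the shape of the path, the path has a single stage.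

A look at the charge on the carbons that the forecaster talked about. The calculation gives 0.42 e on C9 at the reactant end of the path and 0.05 e on C6. At the saddle point it gives 0.35 e on C9 at the transition state and 0.01 e on C6. The hydrogen in flight carries 0.15 e on H4.

Frontier orbitals, to note which pairing lies closer: the gap from the HOMO of partner B to the LUMO of partner A at B3LYP-D3(BJ)/def2-SVP, 5.7 eV, is smaller than the gap from the HOMO of partner A to the LUMO of partner B at B3LYP-D3(BJ)/def2-SVP, 6.8 eV.

Energies now, and the convention for them: what follows is electronic energy at ωB97M-V/def2-TZVP on geometries from B3LYP-D3(BJ)/def2-SVP in the gas phase wherever nothing else is named, with each barrier counted from the complex of the two partners. The calculation gives a barrier of 46.0 kcal/mol in electronic energy above the complex of the two partners at ωB97M-V/def2-TZVP//B3LYP-D3(BJ)/def2-SVP in the gas phase. Across the whole step it gives a reaction energy of -20.0 kcal/mol in electronic energy between the minima at the two ends of the path at ωB97M-V/def2-TZVP//B3LYP-D3(BJ)/def2-SVP in the gas phase.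

Verdicts, item by item. On the height of the climb: the blind forecast of 29.0 kcal/mol for the barrier in electronic energy above the complex of the two partners at ωB97M-V/def2-TZVP//B3LYP-D3(BJ)/def2-SVP in the gas phase came out 17.0 kcal/mol too low. On the bond that forms to hydrogen: the blind forecast of 1.45 Å for C7-H4 at the transition state came out 0.07 Å too long, which counts as a hit. On the bond that breaks: the forecast of 1.33 Å for C4-H4 came out 0.01 Å too short, which counts as a hit. On the look of the saddle point: the blind forecast that the transition state would be central holds: this is a central transition state.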